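Begin at the reactant end of the path, before any bond has started to change. You have two molecules in front of you, so write them down with their reacting atoms labelled: `O=[C:5]=[CH:6]Cl.CC(C)(C)C[CH:1]=[O:4]>>CC(C)(C)C[C@H:1]1[C@H:6](Cl)[C:5](=O)[O:4]1`. As drawn, from left to right, this step is a [2+2] cycloaddition of a ketene with a carbonyl compound to a beta-lactone.

What exactly is the ketene here? It is `O=[C:5]=[CH:6]Cl`, which you can call chloroketene. C5 stands in the middle of the chain, doubly bonded to its own oxygen on one side and to C6 on the other. C6 is the end carbon, and it carries one chlorine and one hydrogen.

And the carbonyl compound? It is `CC(C)(C)C[CH:1]=[O:4]`, an aldehyde. C1 is the carbonyl carbon and O4 is its oxygen, with a double bond between them. C1 carries one hydrogen and a methylene group, and that methylene group carries a tert-butyl group. The quaternary carbon of the tert-butyl group therefore stands one atom removed from C1, with the methylene carbon between them.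

Now go to the other end of the step. The product is `CC(C)(C)C[C@H:1]1[C@H:6](Cl)[C:5](=O)[O:4]1`. Its ring is four-membered, with three carbons and one oxygen. Walk round that ring: C1 is bonded to C6, C6 to C5, C5 to O4, and O4 back to C1.

Which bonds have to change to get you there? Two bonds form. C6-C1 is a new bond, and it joins the chlorine-bearing end of the ketene to the aldehyde carbon. C5-O4 is a new bond, and it joins the middle carbon of the ketene to the aldehyde oxygen. Neither of the two molecules has a bond that breaks outright. C6-C5 drops to a single bond. C1-O4 drops to a single bond.

What does each reacting atom bear in the product? C1 still has its hydrogen and its methylene group with the tert-butyl group behind it. C6 still has its chlorine and its hydrogen. C5 still has its own oxygen, now as the carbonyl oxygen of the lactone, outside the ring. O4 has its two ring bonds and bears nothing else. C1 and C6 are neighbours in the ring, and both are stereocentres as drawn.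

How far a bond has come means the share that it has made of its change in Wiberg bond order between the path's two ends; energies are electronic, at B3LYP-D3(BJ)/def2-SVP, in the gas phase, counted from the complex of the two partners. This step's barrier is 19.0 kcal/mol and its reaction energy -30.4 kcal/mol. At the saddle point C6-C1 measures 2.47 Å (bond order 0.25) and C5-O4 measures 1.66 Å (bond order 0.55). 38%: so far, on the mean, the two forming bonds have come at the saddle point; over 342 steps of the class, computed alike, the median is 34%, and the middle eight tenths run from 29% to 41%: this step lies inside that span. Halved at the median of their reaction energies, -30.7 kcal/mol, these steps show a median of 32% at the saddle points of the more downhill half and of 36% in the other half: 4 points apart, the more downhill half the less far along, but step by step the tie is weak (a correlation of +0.33 between reaction energy and progress; under +0.50): in this class the two halves do not part clearly; this step is of the less downhill half. Three classes, computed alike and ordered by their median reaction energies, each with that median and, behind it, the median of how far the bonds have come at its saddle points: 120 steps of the kind an epoxidation of an alkene by a peracid (the Prilezhaev reaction): -52.6 kcal/mol, 28%; this step's own class, 342 steps: -30.7 kcal/mol, 34%; 508 steps of the kind a [1,5]-sigmatropic hydrogen shift: -3.4 kcal/mol, 49%. Within 7 points of the median of this step's class: there lie eight of ten or more of its steps, and so much a next step of the class has to allow for.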